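Question: how high is the barrier of the addition of `CN(C)C(=O)[CH:2]=[N+:1]=[N-:9]` to `COC(=O)[C:5]#[C:7]C(F)(F)F`, and what do the other levels give for it when the structures are kept as they were optimised?

The bonds change in a ring of five reacting atoms at the saddle point: C2, N1 and N9 of the diazo compound, C5 and C7 of the alkyne. With labels the reaction is `CN(C)C(=O)[CH:2]=[N+:1]=[N-:9].COC(=O)[C:5]#[C:7]C(F)(F)F>>COC(=O)[C:5]1=[C:7](C(F)(F)F)[N:9]=[N:1][C@H:2]1C(=O)N(C)C`. C2 carries one hydrogen and the dimethylamide group, and N9 is the terminal nitrogen with the formal negative charge. C5 carries the methyl ester group, C7 the trifluoromethyl group. Two bonds form: C2-C5 is a new bond, and N9-C7 closes the ring. Inside the diazo unit, C2-N1 drops to a single bond. In the alkyne, the triple bond C5-C7 becomes the double bond of the product `COC(=O)C1=C(C(F)(F)F)N=N[C@H]1C(=O)N(C)C`, whose ring has five members as drawn.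

What does the approach of the two molecules cost, and what does ring closure give back? A convention comes before any energy: the level is B3LYP-D3(BJ)/def2-SVP in the gas phase and the energies are given in electronic energy, unless something else is named; a barrier is counted from the separated molecules. At the level of the geometry, the saddle point stands at a barrier of 5.6 kcal/mol in electronic energy above the separated molecules at B3LYP-D3(BJ)/def2-SVP in the gas phase. The product side then shows a reaction energy of -55.8 kcal/mol in electronic energy between the separate, relaxed molecules of the two sides at B3LYP-D3(BJ)/def2-SVP in the gas phase.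

How does the number differ at another level with these structures unchanged? Take the basis set of the geometry with another functional: the single points yield a barrier of 5.6 kcal/mol in electronic energy above the separated molecules at PBE0-D3(BJ)/def2-SVP//B3LYP-D3(BJ)/def2-SVP in the gas phase, and in electronic energy in the gas phase, the change from B3LYP-D3(BJ)/def2-SVP to PBE0-D3(BJ)/def2-SVP//B3LYP-D3(BJ)/def2-SVP moves the barrier, counted from the separated molecules, by 0.0 kcal/mol, which counts as about the same. For the reaction, this level has a reaction energy of -64.1 kcal/mol in electronic energy between the separate, relaxed molecules of the two sides at PBE0-D3(BJ)/def2-SVP//B3LYP-D3(BJ)/def2-SVP in the gas phase.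

Next the functional of the geometry with another basis set, for which the result is a barrier of 10.2 kcal/mol in electronic energy above the separated molecules at B3LYP-D3(BJ)/def2-TZVP//B3LYP-D3(BJ)/def2-SVP in the gas phase. As to the shift, in electronic energy in the gas phase, the change from B3LYP-D3(BJ)/def2-SVP to B3LYP-D3(BJ)/def2-TZVP//B3LYP-D3(BJ)/def2-SVP raises the barrier, counted from the separated molecules, by 4.6 kcal/mol.

Two levels remain. One of them places the saddle point at a barrier of 12.6 kcal/mol in electronic energy above the separated molecules at M06-2X/def2-TZVP//B3LYP-D3(BJ)/def2-SVP in the gas phase; in electronic energy in the gas phase, the change from B3LYP-D3(BJ)/def2-SVP to M06-2X/def2-TZVP//B3LYP-D3(BJ)/def2-SVP raises the barrier, counted from the separated molecules, by 6.9 kcal/mol. The other leads to a barrier of 11.5 kcal/mol in electronic energy above the separated molecules at ωB97X-D/6-311+G(d,p)//B3LYP-D3(BJ)/def2-SVP in the gas phase, and here in electronic energy in the gas phase, the change from B3LYP-D3(BJ)/def2-SVP to ωB97X-D/6-311+G(d,p)//B3LYP-D3(BJ)/def2-SVP raises the barrier, counted from the separated molecules, by 5.9 kcal/mol.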